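`[H]/N=[CH:3]\[C:9](=O)O.N[C:1](N)=[CH2:7]`

Let us write down the bonds to be made and broken. C9-C7 forms, C3-C1 forms, and C9-C3 breaks. The whole change on the board is `[H]/N=[CH:3]\[C:9](=O)O.N[C:1](N)=[CH2:7]>>[H]/N=[CH:3]\[C:1](N)(N)[CH2:7][C:9](=O)O`.

We take the two molecules one at a time. In `[H]/N=[CH:3]\[C:9](=O)O` the imine carbon C3 carries the carboxyl carbon C9 directly. In `N[C:1](N)=[CH2:7]` the carbon C1 bears two amino groups and is doubly bonded to the methylene carbon C7. In the product `[H]/N=[CH:3]\[C:1](N)(N)[CH2:7][C:9](=O)O` the pair C1 and C7 stands between C3 and C9. C1 now holds the imine carbon, and C7 holds the carboxyl group. The bond C1-C7 drops to a single bond. The four reacting atoms C9, C7, C1 and C3 form a ring of four atoms at the transition state.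

What do we want to know? Do the three bond changes go together or one after the other? Where on the path does the transition state lie? How high is the barrier?

Two conventions go on the board before any number. For the bonds, the bond orders are of Wiberg's kind, in the IAO basis. For the energies, barriers are counted from the complex of the two partners; unless something else is named they are given in electronic energy, in the gas phase, at B3LYP-D3(BJ)/def2-SVP.

We start at the reactant end and look at the distance from the carboxyl carbon to the methylene carbon, at the distance from the imine carbon to C1, and at the bond that the acid still has. In the calculation, 1% into the stretch of the path in which the bonds change, the electronic energy at B3LYP-D3(BJ)/def2-SVP in the gas phase stands at 10.4 kcal/mol above the complex of the two partners; C9-C7 is 2.31 Å long (bond order 0.17), C3-C1 is 2.80 Å long (0.01), C9-C3 is 1.50 Å long (0.96).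

Now the sequence. As for the two new bonds, along the path C9-C7 changes before C3-C1. As for the new bond at the carboxyl carbon and the old one, along the path C9-C7 changes before C9-C3. On the overall form, the path runs in two stages through a single transition state, with no minimum between them.

Next we ask for the top of the path. The computed path says that the transition state lies at 65% of the stretch of the path in which the bonds change. We look at the same three distances there, and at the carboxyl carbon in particular, which sits between its old partner and its new one: 65% into the stretch of the path in which the bonds change, the electronic energy at B3LYP-D3(BJ)/def2-SVP in the gas phase stands at 43.9 kcal/mol above the complex of the two partners; C9-C7 is 1.53 Å long (bond order 0.92), C3-C1 is 2.30 Å long (0.21), C9-C3 is 1.94 Å long (0.47).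

That gives the height. The path's own level yields a 43.9 kcal/mol barrier in electronic energy above the complex of the two partners at B3LYP-D3(BJ)/def2-SVP in the gas phase. The single-point refinement on the same geometries yields a 45.2 kcal/mol barrier in electronic energy above the complex of the two partners at ωB97M-V/def2-TZVP//B3LYP-D3(BJ)/def2-SVP in the gas phase.

What is left to look at beyond the top? We go to the product end and check the link between the imine carbon and C1, and the gap between C9 and C3. Near that end, 98% into the stretch of the path in which the bonds change, the electronic energy at B3LYP-D3(BJ)/def2-SVP in the gas phase stands at 10.1 kcal/mol above the complex of the two partners; C9-C7 is 1.50 Å long (bond order 0.96), C3-C1 is 1.78 Å long (0.80), C9-C3 is 2.41 Å long (0.03).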